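`CC[C:1](C)=[N+:6]=[N-:7].C[C:8]#[CH:2]>>CC[C@@:1]1(C)[N:6]=[N:7][CH:2]=[C:8]1C`

`CC[C:1](C)=[N+:6]=[N-:7].OC[C:8]#[CH:2]>>CC[C@@:1]1(C)[N:6]=[N:7][CH:2]=[C:8]1CO`

As drawn, from left to right, either reaction is a 1,3-dipolar cycloaddition of a diazo compound to an alkyne.

The single change between the two structures sits on C8 of the alkyne: the methyl member carries a methyl group there, and the hydroxymethyl member carries a hydroxymethyl group. The alkyne of the methyl member is propyne, and that of the hydroxymethyl member is propargyl alcohol. In each alkyne, C8 is the inner carbon of the triple bond, and C2 is the end carbon, holding a hydrogen. The diazo compound is the same in both reactions: a chain of C1, N6 and N7, with a methyl group and an ethyl group on C1, a formal positive charge on N6 and a formal negative charge on N7. Two bonds form, C1-C8 and N7-C2, and no bond breaks as drawn. C1-N6 drops to a single bond. C8-C2 drops to a double bond. The changed group stands directly on C8, an atom that takes on a new bond, while the group's own carbon takes on none. Each product is a five-membered ring of C1, N6, N7, C2 and C8, with one double bond between the two nitrogens and another between C2 and C8. In that ring, C1 holds its methyl and ethyl groups, and C8 keeps the group that differs.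

Each structure is the one optimised in the gas phase, and the solvent model is laid on it by a single point; the zero of both barriers is the separated molecules; two barriers that lie 1.0 kcal/mol or less apart count as too close to call; the barriers are told in electronic energy, all of them at B3LYP-D3(BJ)/def2-SVP.

The methyl member's barrier stands at 12.0 kcal/mol and the hydroxymethyl member's at 7.9 kcal/mol in the gas phase; between the two lies a gap of 4.1 kcal/mol, the hydroxymethyl member being the lower.

In a conductor-like polarizable continuum model of toluene the calculation gives 12.7 kcal/mol for the methyl member and 8.6 kcal/mol for the hydroxymethyl member: the hydroxymethyl member has the lower one, by 4.1 kcal/mol.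

Set against the gas phase, the conductor-like model of toluene moves the methyl member's barrier by +0.7 kcal/mol and the hydroxymethyl member's by +0.7 kcal/mol: taken as the hydroxymethyl member's barrier less the methyl member's, the gap is -4.1 kcal/mol before the change and after, no move to the tenth.

Taking the counted pairs of the class together, 326 pairs of 312 reactions, a barrier's move has a median size of 0.9 kcal/mol, a gap's move one of 0.3 kcal/mol, and eight of ten gaps move by no more than 0.7 kcal/mol; 225 of the pairs have a gap that is called in the gas phase: in the conductor-like model of toluene the order is kept in 211 of these, turned round in none and too close to call in 14; this pair is among those counted.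

Should a further pair of this class come up, carry the gap over from the gas phase to the conductor-like model of toluene unchanged and allow 0.7 kcal/mol, which covers eight cases of ten; a barrier by itself moves by 0.9 kcal/mol in the median, at least twice as far as a gap (0.3 kcal/mol); these numbers are on the change of medium alone, not on how true the continuum model is.

Worked on this pair: a move of 0.0 kcal/mol, within the 0.7 kcal/mol that eight of ten keep; the pair's order holds: the hydroxymethyl member has the lower barrier in the gas phase and in the conductor-like model of toluene.

How often such an estimate holds was counted on some computed cases of the class; for further cases it may hold less often.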